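Question: in `C[CH2:7][C:8](C)(C[C:1](O)=[O:4])[OH:9]>>C[CH2:7][C:1](O)(C[C:8](C)=[O:9])[OH:4]`, where C7-C1 and O4-H9 form while C8-C7 and O9-H9 break, how high is the barrier in two kinds of calculation on one set of geometries, whether this step goes with its class, and what is to be allowed for on a next step of that class? A carbon-carbon bond forms, a hydrogen-oxygen bond forms, a carbon-carbon bond breaks, a hydrogen-oxygen bond breaks, a carbon-oxygen single bond becomes a double bond and a carbon-oxygen double bond becomes a single bond: this step and the other members of its class, steps that start from one molecule, taken from two public data sets and computed anew, share this pattern of bonds. In the steps of one class the same bonds change and the same ones share an atom; the members have at most 10 non-hydrogen atoms. The reactant is a hydroxy carboxylic acid. C8 is a tertiary alcohol carbon: it bears the hydroxyl oxygen O9, which carries H9, along with a methyl group, an ethyl group attached through its methylene carbon C7, and an unlabelled methylene carbon. That unlabelled carbon links C8 to C1, the carboxyl carbon, which bears the carbonyl oxygen O4 and a hydroxyl group. At the saddle point the reacting atoms form a ring of six atoms. C8-O9 rises to a double bond, and C1-O4 drops to a single bond. The product is a ketone with a new bond between the ethyl group and the former carboxyl carbon: C8 now bears the methyl group and the carbonyl oxygen O9, and C1 bears the ethyl group and two hydroxyl groups, one of them O4 with the former H9. Both barriers are electronic energies in the gas phase, counted from the minimum at the reactant end of the path, on geometries from B3LYP-D3(BJ)/def2-SVP. The barrier of this step: 78.1 kcal/mol at M06-2X/def2-TZVP; 78.3 kcal/mol at ωB97M-V/def2-TZVP; the move, +0.2 kcal/mol. The class's own record, 178 steps computed alike: a median move of +0.4 kcal/mol, eight of ten from -0.5 kcal/mol to +2.2 kcal/mol: this step lies inside that span. A small median move, +0.4 kcal/mol: the allowance is what to mind; take the barrier at M06-2X/def2-TZVP of a next step computed alike and add the median of its class; the barrier at ωB97M-V/def2-TZVP should lie within 1.8 kcal/mol of that: in the class itself that held for eight of ten or more of the steps. This step's own barriers, 78.1 kcal/mol at M06-2X/def2-TZVP and 78.3 kcal/mol at ωB97M-V/def2-TZVP, differ by 0.2 kcal/mol; adding the median gives 78.5 kcal/mol and leaves 0.2 kcal/mol: within the allowance. The 178 steps counted include this step.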